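`C[C:5](=O)[O:8]/[CH:1]=[CH:7]\[C:6](c1cccc(Cl)c1)=[O:3]>>C[C:5](=O)[O:3]/[C:6](c1cccc(Cl)c1)=[CH:7]\[CH:1]=[O:8]`

`C[C:5](=O)[O:8]/[CH:1]=[CH:7]\[C:6](c1ccccn1)=[O:3]>>C[C:5](=O)[O:3]/[C:6](c1ccccn1)=[CH:7]\[CH:1]=[O:8]`

The two reactions drawn here belong to one class: read from left to right, each is a 1,5-shift of an acyl group between the two oxygens of an enol ester of a 1,3-dicarbonyl compound.

Both reactions share one reacting framework and one change of bonds. Each reactant, in the 3-chlorophenyl member as in the 2-pyridyl member, is an enol ester. The acetyl carbon C5 is bonded to O8, O8 is bonded to the alkene carbon C1, and C1 carries a double bond to C7. C7 is joined to C6, the carbon of a ketone whose oxygen is O3.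

In each member the acetyl group passes from one oxygen to the other: O3-C5 forms and O8-C5 breaks. The chain between the two oxygens is redrawn in the same step. C6-C7 rises to a double bond and C1-O8 rises to a double bond, while O3-C6 drops to a single bond and C7-C1 drops to a single bond.

The one group that is changed is the ring on C6. C6 keeps the same three neighbours from reactant to product, and it stands next to O3, the atom that gains the acetyl carbon. The changed group therefore sits one atom away from a bond that forms. In the 3-chlorophenyl member the ring is all carbon, with a chlorine atom meta to the ring carbon attached to C6. In the 2-pyridyl member a ring nitrogen stands directly beside that attachment carbon.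

Each product is again an enol ester: the acetyl group is on O3, C6 carries the double bond to C7, and C1 with O8 forms an aldehyde.

No lower barrier is named where the two lie within 1.0 kcal/mol; each structure is the one optimised at B3LYP-D3(BJ)/def2-SVP, whatever the level of its energy; the numbers compared are electronic energies in the gas phase; for either member a barrier is the height above the reactant at its lowest located minimum.

The barriers at B3LYP/def2-SVP are 14.0 kcal/mol for the 3-chlorophenyl member and 16.4 kcal/mol for the 2-pyridyl member; the 3-chlorophenyl member's is the lower by 2.4 kcal/mol.

At B3LYP-D3(BJ)/def2-SVP the calculation gives 14.5 kcal/mol for the 3-chlorophenyl member and 14.4 kcal/mol for the 2-pyridyl member; with 0.1 kcal/mol between the two, the barriers are too close to call.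

The change from B3LYP/def2-SVP to B3LYP-D3(BJ)/def2-SVP moves the 3-chlorophenyl member's barrier by +0.5 kcal/mol and the 2-pyridyl member's by -2.0 kcal/mol: the gap (the 2-pyridyl member's barrier less the 3-chlorophenyl member's) goes from +2.4 kcal/mol to -0.1 kcal/mol and so moves by 2.5 kcal/mol.

Among 311 counted pairs that 235 reactions of the class form, a gap moves by 0.2 kcal/mol in the median where a barrier moves by 0.6 kcal/mol (sizes alone), and by 1.0 kcal/mol or less in eight pairs of ten; where the gap is called at B3LYP/def2-SVP, in 179 pairs, the order holds at B3LYP-D3(BJ)/def2-SVP in 159, turns in none and is too close to call in 20; this pair is among those counted.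

When a further pair of the class is taken up, the gap at B3LYP-D3(BJ)/def2-SVP is estimated as the gap at B3LYP/def2-SVP, plus or minus 1.0 kcal/mol in eight cases of ten; the barriers themselves move at least twice as far: 0.6 kcal/mol in the median against 0.2 kcal/mol; what is counted is how the change of level carries through a pair, not the error of either level.

The gap of this pair moves by 2.5 kcal/mol, which lies beyond the 1.0 kcal/mol of eight in ten; the pair's order, called at B3LYP/def2-SVP, comes too close to call at B3LYP-D3(BJ)/def2-SVP.

How often such an estimate holds was counted on some computed cases of the class; for further cases it may hold less often.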